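The forecaster pictured a four-centre fragmentation in which the hydroxyl oxygen would swing from the methylene carbon onto the carboxyl carbon. The case itself is quickly drawn. The reactant `C[C:6](C)([C:3](=O)O)[CH2:1][OH:8]` carries, on the quaternary carbon C6, two methyl groups, the carboxyl carbon C3 and the methylene carbon C1, and C1 bears the hydroxyl oxygen O8. The products are `C[C:6](C)=[CH2:1]` and `O=[C:3](O)[OH:8]`. Between the two drawings C3-O8 forms, C6-C3 breaks and C1-O8 breaks, while C6-C1 rises to a double bond. The four reacting atoms C1, O8, C3 and C6 make up a ring of four atoms at the transition state.

The forecaster reasoned that such a small ring could not keep good orbital overlap among all four centres. It reasoned that the oxygen would have to leave one carbon while reaching for another that stands only one bond beyond C6. The forecaster thought that the carboxyl carbon would help by accepting the oxygen, and that the two methyl groups would stabilise the developing alkene. Even so, the forecaster expected that giving up a carbon-carbon and a carbon-oxygen bond at once in this arrangement should demand a very high barrier. On the position of the saddle point the forecaster guessed a central one. It expected both the forming C3-O8 contact and the breaking C6-C3 bond to be markedly stretched there.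

The geometry comes before the energies. The calculation gives C3-O8 at 1.56 Å and C6-C3 at 1.82 Å and C1-O8 at 1.98 Å at the transition state. A word on definitions is needed for what comes next: the charges are IAO charges and the bond orders are of Wiberg's kind, in the IAO basis, at B3LYP-D3(BJ)/def2-SVP on the data set's geometries. By these measures the saddle point shows C3-O8 with a bond order of 0.69 at the transition state and C6-C3 with a bond order of 0.54, beside C1-O8 with a bond order of 0.37. The carbon-carbon bond that remains in the alkene appears as C6-C1 with a bond order of 1.26. On how far each has come: C3-O8 stands at 63% of its change in bond order, and C6-C3 stands at 42% of its change in bond order. For the second breaking bond, C1-O8 stands at 63% of its change in bond order. The calculation also gives an overall figure: on average the three forming and breaking bonds stand at 56% of their change in bond order. The charges the calculation assigns are C3 with a charge of 0.59 e and O8 with a charge of -0.51 e.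

The question of height needs a convention: unless something else is named, an energy here is an electronic energy at B3LYP-D3/TZVP in the gas phase, and a barrier is counted from the reactant as the data set optimised it on its own. The energies are the RGD1 data set's own, at B3LYP-D3/TZVP; the set assigned the saddle point to this reaction with a trained classifier and reports no path followed from it at a DFT level; bond orders and charges are ours, at B3LYP-D3(BJ)/def2-SVP on the data set's geometries. For the forward direction the calculation gives a barrier of 70.3 kcal/mol in electronic energy at B3LYP-D3/TZVP in the gas phase (above the reactant as the data set optimised it on its own). The two sides of the reaction stand apart by a reaction energy of 21.9 kcal/mol in electronic energy at B3LYP-D3/TZVP in the gas phase (between the molecules of the two sides, each as the data set optimised it on its own). For the way back the calculation gives a 48.4 kcal/mol reverse barrier in electronic energy at B3LYP-D3/TZVP in the gas phase (above the separate products, each as the data set optimised it on its own).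

The verdicts can now be taken item by item. On the height: the blind forecast of 66.0 kcal/mol for the barrier in electronic energy at B3LYP-D3/TZVP in the gas phase (above the reactant as the data set optimised it on its own) came out 4.3 kcal/mol too low. On the position of the saddle point: the blind forecast that the transition state would be central holds: the transition state is central. On the forming bond: the blind forecast of 1.95 Å for C3-O8 at the transition state came out 0.39 Å too long. On the breaking carbon-carbon bond: the forecast of 2.15 Å for C6-C3 came out 0.33 Å too long.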